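Which way round does this small carbon-nitrogen-sulfur chain add across the alkene, and how high is the barrier each way?

Let us begin with what the drawing tells us, before any energy comes in. The alkene is `CC[CH:6]=[C:2](C)C`. Look at its two double-bonded carbons in turn. C6 carries an ethyl group and one hydrogen, while C2 carries two methyl groups and no hydrogen. That makes C2 the methyl-bearing carbon, and the paths are named after it. The other partner is `[CH:8]#[N+:5][S-:4]`. It is an open chain of three heavy atoms: C8 with its hydrogen, then N5 with a formal positive charge, then S4 with a formal negative charge. C8 and S4 are the two ends that can reach the alkene.

Each end can go to either alkene carbon, and that is the whole fork. The first way is drawn as `[CH:8]#[N+:5][S-:4].CC[CH:6]=[C:2](C)C>>CC[C@H:6]1[S:4][N:5]=[CH:8][C:2]1(C)C`. Here C8-C2 forms and S4-C6 forms. This path goes by the name methyl-bearing carbon at carbon, and its product is `CC[C@H:6]1[S:4][N:5]=[CH:8][C:2]1(C)C`. The second way swaps the partners: C8-C6 forms and S4-C2 forms. This one is called methyl-bearing carbon at sulfur, and its product is `CC[C@H:6]1[CH:8]=[N:5][S:4][C:2]1(C)C`. Both products hold a five-membered ring made of sulfur, nitrogen and three carbons. In the first ring the sulfur sits next to the ethyl-bearing carbon, and in the second it sits next to the carbon with two methyl groups. The drawing also shows two changes common to both ways: the alkene's C2-C6 drops to a single bond, and the carbon-nitrogen triple bond becomes a double bond.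

Now, what might someone guess from these structures alone? The forecaster reasoned that S4 would be the soft, electron-rich end of the chain and that C8 would be its electron-poor end. The forecaster thought that the filled orbital of the alkene would be polarized toward C6. It reasoned that matching the large orbital coefficients would put C8 onto C6 and S4 onto C2. The forecaster argued that the carbon-carbon bond would be the shorter one at the transition state, and that it would sit more easily at C6 than at C2 with its two methyl groups. The forecaster expected that the methyl-bearing carbon at sulfur path would have the lower barrier.

Barriers are counted from the separated molecules; unless something else is named they are given in electronic energy, in the gas phase, at ωB97M-V/def2-TZVP//B3LYP-D3(BJ)/def2-SVP. The blind forecast that the methyl-bearing carbon at sulfur path would have the lower barrier does not hold: the barrier in electronic energy above the separated molecules at ωB97M-V/def2-TZVP//B3LYP-D3(BJ)/def2-SVP in the gas phase on the methyl-bearing carbon at carbon path, 10.9 kcal/mol, and that on the methyl-bearing carbon at sulfur path, 11.8 kcal/mol, are about the same.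

Seen as a gap between the two saddle points, the barrier in electronic energy above the separated molecules at ωB97M-V/def2-TZVP//B3LYP-D3(BJ)/def2-SVP in the gas phase of the methyl-bearing carbon at sulfur path and that of the methyl-bearing carbon at carbon path lie 0.9 kcal/mol apart, which counts as about the same. For your question of which way round, the methyl-bearing carbon at carbon path and the methyl-bearing carbon at sulfur path lie too close to name a winner.

What do the two saddle points look like, then? By bond order is meant the Wiberg bond order in the IAO basis, by charge the IAO charge, at B3LYP-D3(BJ)/def2-SVP. How far have the new bonds come at the top of each path? C8-C2 stands at 29% of its change in bond order at the transition state of the methyl-bearing carbon at carbon path, and S4-C6 stands at 23% of its change in bond order. C8-C6 stands at 30% of its change in bond order at the transition state of the methyl-bearing carbon at sulfur path, and S4-C2 stands at 21% of its change in bond order. The transition state is early in both paths.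

Turning to charges, the two paths are about the same in the charge on C8 and the charge on S4, all at the transition state. Now the two alkene carbons. One path has C2 with a charge of 0.00 e at the transition state of the methyl-bearing carbon at carbon path and C6 with a charge of -0.11 e. The other path has C2 with a charge of 0.06 e at the transition state of the methyl-bearing carbon at sulfur path and C6 with a charge of -0.16 e.

What about the finished rings at the far end of each path? The reaction energy in electronic energy between the separate, relaxed molecules of the two sides at ωB97M-V/def2-TZVP//B3LYP-D3(BJ)/def2-SVP in the gas phase on the methyl-bearing carbon at carbon path, -52.9 kcal/mol, and that on the methyl-bearing carbon at sulfur path, -52.3 kcal/mol, are about the same.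

Last, here is a second pair of barriers to set beside the first: the barrier in electronic energy above the separated molecules at B3LYP-D3(BJ)/def2-SVP in the gas phase on the methyl-bearing carbon at carbon path, 6.0 kcal/mol, and that on the methyl-bearing carbon at sulfur path, 6.7 kcal/mol, are about the same.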